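`C[N+:9](=[CH2:4])[N-:6]C(=O)C(F)(F)F.c1cc([C:2]#[CH:1])ccn1>>C[N:9]1[CH2:4][C:2](c2ccncc2)=[CH:1][N:6]1C(=O)C(F)(F)F`

`C[N+:9](=[CH2:4])[N-:6]C(=O)C(F)(F)F.N#CC[C:2]#[CH:1]>>C[N:9]1[CH2:4][C:2](CC#N)=[CH:1][N:6]1C(=O)C(F)(F)F`

The two reactions drawn here belong to one class: read from left to right, each is a 1,3-dipolar cycloaddition of an azomethine imine to an alkyne.

In both the 4-pyridyl member and the cyanomethyl member, the azomethine imine is the same molecule, `[CH2:4]=[N+:9](C)[N-:6]C(=O)C(F)(F)F`. Its methylene carbon, C4, is double-bonded to the positively charged N9, which also carries a methyl group. N9 is bonded to the negatively charged N6, and N6 bears a trifluoroacetyl group. The partner in each case is a terminal alkyne, in which C1 carries the hydrogen and C2 the substituent.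

The bond changes are common to the two reactions. Two bonds form, C4-C2 and N6-C1, and they join the ends of the chain C4, N9, N6 to the two alkyne carbons. No pair of atoms bonded at the start comes apart: C4-N9 drops to a single bond, and C2-C1, a triple bond in the alkyne, is a double bond in the product.

The one group that is changed stands on C2, an atom that gains a bond in the reaction. In the 4-pyridyl member, C2 is attached directly to the ring carbon of a pyridine opposite the ring nitrogen. In the cyanomethyl member, C2 is attached to a methylene carbon that carries a cyano group.

The products are `C[N:9]1[CH2:4][C:2](c2ccncc2)=[CH:1][N:6]1C(=O)C(F)(F)F` and `C[N:9]1[CH2:4][C:2](CC#N)=[CH:1][N:6]1C(=O)C(F)(F)F`. Each holds a five-membered ring. That ring runs through N9, C4, C2, C1 and N6, with a double bond between C2 and C1, and the changed group remains on C2.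

A gap is called only where it is larger than 1.0 kcal/mol; both kinds of energy are computed on one set of geometries, optimised at B3LYP-D3(BJ)/def2-SVP, with the harmonic frequencies from there; the numbers compared are barriers at B3LYP-D3(BJ)/def2-SVP in the gas phase; the zero of both barriers is the separated molecules; the free energies are for 298.15 K, each molecule taken as an ideal gas at 1 atm; the free energy, unlike the electronic energy, counts that two separate molecules give up free motion to reach one saddle point.

The barriers in electronic energy are 6.6 kcal/mol for the 4-pyridyl member and 5.4 kcal/mol for the cyanomethyl member: the cyanomethyl member has the lower barrier, by 1.2 kcal/mol.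

For the 4-pyridyl member the barrier in free energy is 19.7 kcal/mol, for the cyanomethyl member it is 19.3 kcal/mol: 0.4 kcal/mol apart, and so too close to call.

The change from electronic energy to free energy moves the 4-pyridyl member's barrier by +13.1 kcal/mol and the cyanomethyl member's by +13.9 kcal/mol; with its sign, as the cyanomethyl member's barrier less the 4-pyridyl member's, the gap reads -1.2 kcal/mol and then -0.4 kcal/mol: a move of 0.8 kcal/mol.

Taking the counted pairs of the class together, 150 pairs of 171 reactions, the same change of the kind of energy moves a barrier by 13.8 kcal/mol in the median and a pair's gap by 0.6 kcal/mol, sizes without sign; eight of ten gaps move by 1.0 kcal/mol or less; the order that is called in electronic energy, in 104 pairs, stands in free energy in 91, is turned round in none and is too close to call in 13; this pair is among those counted.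

Where a further pair of the class comes in, take the gap in electronic energy as the estimate of the gap in free energy, usually to within 1.0 kcal/mol; the barriers themselves move at least twice as far: 13.8 kcal/mol in the median against 0.6 kcal/mol; none of these numbers says how accurate the harmonic treatment is.

This pair's gap moves by 0.8 kcal/mol, within the allowance of 1.0 kcal/mol; the pair's order, called in electronic energy, comes too close to call in free energy.

How often such an estimate holds was counted on some computed cases of the class; for further cases it may hold less often.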